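`COC[NH2+:4][BH3-:6].[CH2:9]=[O:2]>>COC[NH:4][BH2:6].[CH3:9][OH:2]`

`C[Si](C)(C)C[NH2+:4][BH3-:6].[CH2:9]=[O:2]>>C[Si](C)(C)C[NH:4][BH2:6].[CH3:9][OH:2]`

One class holds both reactions shown: taken from left to right as drawn, either one is a transfer of two hydrogens from an amine borane to a carbonyl group.

The two reactions differ in one group on N4: a methoxymethyl group in the methoxymethyl member, a (trimethylsilyl)methyl group in the (trimethylsilyl)methyl member. On the left-hand side of each stand two molecules: an amine borane, in which N4 carries a positive and B6 a negative formal charge, with H4 on N4 and H6 on B6, and a carbonyl compound with C9 and O2. On the right-hand side stand two neutral molecules: a boron-nitrogen compound holding N4 and B6, and an alcohol built from C9 and O2. Both members form H4-O2 and H6-C9, and both lose H4-N4 and B6-H6; C9-O2 drops to a single bond. The changed group stands on N4 on both sides, bound through its methylene carbon: directly on an atom whose bonds change.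

The four reaction energies are computed at B3LYP-D3(BJ)/def2-SVP for the gas phase; which member has the lower, that is the more negative, reaction energy is said only for differences above 1.0 kcal/mol; reactants and products keep the structures optimised at B3LYP-D3(BJ)/def2-SVP, where their harmonic frequencies are computed as well; right-hand side less left-hand side, taken between the separate, relaxed molecules of the two sides: that is either member's reaction energy; free energy is meant at 298.15 K, with each molecule as an ideal gas at 1 atm.

In electronic energy, -26.6 kcal/mol is computed as the reaction energy of the methoxymethyl member, -24.2 kcal/mol as that of the (trimethylsilyl)methyl member; the methoxymethyl member's reaction energy is the lower of the two, by 2.4 kcal/mol.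

In free energy the methoxymethyl member shows a reaction energy of -24.9 kcal/mol, the (trimethylsilyl)methyl member one of -24.1 kcal/mol: too close to call, the difference being 0.8 kcal/mol.

The difference, the (trimethylsilyl)methyl member's reaction energy less the methoxymethyl member's, is what a formal exchange would cost or give: the (trimethylsilyl)methyl member's reaction forwards together with the methoxymethyl member's backwards.

The step from electronic energy to free energy changes the reaction energy of the methoxymethyl member by +1.7 kcal/mol and that of the (trimethylsilyl)methyl member by +0.1 kcal/mol; that takes the difference from +2.4 kcal/mol to +0.8 kcal/mol: a change of 1.6 kcal/mol.

For 271 pairs from 249 reactions of the class, the median shift of a reaction energy is 2.0 kcal/mol in size, the median change of a difference 0.4 kcal/mol; eight in ten differences change by 0.8 kcal/mol or less; of 198 pairs with a lower member in electronic energy, that member is still the lower in free energy in 184, the other one in none, and the call is too close in 14; this pair is part of that count.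

For a pair of the class that was not counted, no correction is applied: the difference in electronic energy is taken over in free energy, and eight times out of ten that misses by 0.8 kcal/mol or less; in 184 of the 198 ranked pairs the lower member stays the same; one reaction energy alone shifts by 2.0 kcal/mol in the median, at least double the 0.4 kcal/mol of a difference; the counts compare one setting with the other and give no verdict on the harmonic treatment.

This pair: a change of 1.6 kcal/mol in the difference, outside the 0.8 kcal/mol that covers eight pairs in ten; in electronic energy the lower reaction energy belongs to the methoxymethyl member; in free energy the call is too close.

How often such an estimate holds was counted on some computed cases of the class; for further cases it may hold less often.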